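Student: What does it take for the ring to close in `COC(=O)c1[nH]c2ccc(OC)cc2c1[S@+]([O-])c1cc(OC)c(OC)c(OC[CH:9]=[CH2:7])[c:6]1>>COC(=O)c1[nH]c2ccc(OC)cc2c1[S@+]([O-])c1cc(OC)c(OC)c2[c:6]1[CH2:7][CH:9]CO2`, and how high is the barrier?

Tutor: Begin with C6. It is a carbon of the benzene ring, it carries no hydrogen, and it is drawn as the radical centre. One ring neighbour of C6 bears the sulfur, which has its oxygen and an indole ring with an ester group. The other ring neighbour bears the oxygen of the allyloxy group. That oxygen is joined to a methylene group, and the methylene group is joined to C9. C9 has one hydrogen and a double bond to C7, and C7 has two hydrogens.

What happens here is an attack of an aryl radical on an allyl group that makes a six-membered ring.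

Now read the changes off the two drawings. C7-C6 forms, and C7-C9 falls to a single bond. The product carries its unpaired electron on C9, with C6 now bonded to C7. So the atoms on the sulfur side stay as drawn, and the new ring is built from the allyloxy chain and two carbons of the benzene ring.

What does the double bond look like in the calculation? The reactant has a C7-C9 separation of 1.32 Å at the path's start.

How close are C7 and C6 at the saddle point, and what has become of C7-C9 there? The computed saddle point shows C7-C6 of length 2.31 Å at the transition state, beside C7-C9 at 1.34 Å in the transition state.

And in the new ring? The computation finds a C7-C6 separation of 1.51 Å at the product end of the path, beside a C7-C9 length of 1.48 Å at the product end.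

Now for your question about height, and for where the step finishes. For these energies, note that the scale is gas-phase electronic energy, from the minimum on the reactant side. The neural network potential OrbMol v2 supplied both energies and geometries. The ring closure has a barrier that comes to 7.5 kcal/mol. Next comes a reaction energy that comes to -37.8 kcal/mol from the first minimum to the last. The barrier comes from a single starting conformer. The potential approximates ωB97M-V/def2-TZVPD.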